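`C[C:7]#[N+:2][S-:1].COC[CH:3]=[C:4](C)C>>COC[C@@H:3]1[C:7](C)=[N:2][S:1][C:4]1(C)C`

`FC(F)[C:7]#[N+:2][S-:1].COC[CH:3]=[C:4](C)C>>COC[C@H:3]1[C:7](C(F)F)=[N:2][S:1][C:4]1(C)C`

Taken from left to right as drawn, the one reaction is a 1,3-dipolar cycloaddition of a nitrile sulfide to an alkene and so is the other.

The single change between the two structures lies on C7: the methyl member carries a methyl group there, and the difluoromethyl member carries a difluoromethyl group. On the left-hand side of each reaction stand two molecules. One is the nitrile sulfide, a chain of C7, N2 and S1 with a triple bond between C7 and N2, a positive formal charge on N2 and a negative one on S1. The other is the alkene, identical in both members, with its double bond between C3 and C4, a methoxymethyl group on C3 and two methyl groups on C4. On the right-hand side stands one molecule with a five-membered ring. Two bonds form, C7-C3 and S1-C4, and they link the two molecules of the left-hand side. C3-C4 drops to a single bond, C7-N2 is drawn as a double bond on the right-hand side, and both formal charges are gone. Every pair of atoms bonded on the left-hand side is still bonded on the right-hand side. On both sides the changed group stands on C7, an atom whose bonds change, and on the right-hand side C7 is a ring atom.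

Which member has the lower, that is the more negative, reaction energy is said only for differences above 1.0 kcal/mol; the reaction energies compared are electronic ones, from the single level B3LYP-D3(BJ)/def2-SVP; the structures of reactants and products were optimised once, in the gas phase, and both media use them; a reaction energy is, for both members, the difference between the separate, relaxed molecules of the two sides, left-hand side subtracted from right-hand side.

The methyl member's reaction energy in the gas phase amounts to -43.9 kcal/mol, the difluoromethyl member's to -55.7 kcal/mol: a difference of 11.8 kcal/mol, and the difluoromethyl member lies lower.

In a conductor-like polarizable continuum model of toluene the reaction energy of the methyl member is -42.1 kcal/mol and that of the difluoromethyl member -54.6 kcal/mol; the difference comes to 12.5 kcal/mol, and the lower value belongs to the difluoromethyl member.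

The difference, the difluoromethyl member's reaction energy less the methyl member's, is what a formal exchange would cost or give: the difluoromethyl member's reaction forwards together with the methyl member's backwards.

The methyl member's reaction energy shifts by +1.8 kcal/mol between the gas phase and the conductor-like model of toluene; the difluoromethyl member's shifts by +1.1 kcal/mol; with its sign, the difference is -11.8 kcal/mol before and -12.5 kcal/mol after the change, 0.7 kcal/mol apart.

For this class the count runs over 1,131 pairs, which draw on 621 reactions: a pair's difference changes by a median of 0.4 kcal/mol, against 1.4 kcal/mol for a reaction energy alone, both as sizes; in eight pairs out of ten the change is 0.8 kcal/mol or less; a lower member can be named in the gas phase in 879 pairs: in the conductor-like model of toluene the same member is lower in 854, the other in 1, and the call is too close in 24; this pair is part of that count.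

In the case of one more pair from this class, estimate the difference in the conductor-like model of toluene by the one in the gas phase; eight times out of ten the two lie within 0.8 kcal/mol; the ranking is kept in 854 of 879 ranked pairs; one reaction energy alone shifts by 1.4 kcal/mol in the median, at least double the 0.4 kcal/mol of a difference; what is measured is the change of medium, not the error of the continuum model.

Held against that rule, this pair's difference changes by 0.7 kcal/mol, within the rule's 0.8 kcal/mol; and the difluoromethyl member keeps the lower reaction energy from the gas phase to the conductor-like model of toluene.

How often such an estimate holds was counted on some computed cases of the class; for further cases it may hold less often.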